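Let's start with the step as drawn: `Clc1ccccc1[C:4]#[N+:6][N-:10][C:2]1=[C:8]([CH3:7])CCC1>>Clc1ccccc1/[CH:4]=[N:6]/[N:10]=[C:2]1/CCC[C:8]1=[CH2:7]`. Look first at what stands on the reacting atoms. C4 is the nitrile carbon. It carries a phenyl ring with chlorine on the ring position next to the point of attachment, and it is triple-bonded to N6, which has the formal plus charge. N10, with the formal minus charge, is bonded to C2, and C2 belongs to a five-membered ring. What is C2 joined to in that ring? C8, by a double bond, and C8 carries a methyl group, C7, with H7 among its hydrogens.

Now compare the two sides. H7-C7 breaks and H7-C4 forms, so the hydrogen has moved from the methyl carbon to the nitrile carbon. In the same step, C7-C8 rises to a double bond and C2-N10 rises to a double bond. C8-C2 drops to a single bond, and N6-C4 drops from the triple bond as drawn to a double bond.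

As drawn, from left to right, this step is a [1,6] shift of hydrogen from a methyl group, cis to the dipole on the far carbon of the vinyl group, to the nitrile carbon of an N-vinyl nitrile imine, giving an azine. This shift is one of two rival steps of this nitrile imine, and this calculation does not show it to beat the other, ring closure to a 4H-pyrazole.

So what do you mean when you say "the barrier" of this step? Where does the count start, and what does the number do when the method changes? You need a convention for the energies here: what follows is electronic energy at ωB97M-V/def2-TZVP on geometries from B3LYP-D3(BJ)/def2-SVP in the gas phase, with each barrier counted from the reactant at its lowest located minimum, wherever nothing else is named.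

How high is the saddle point, then? The calculation finds a 27.0 kcal/mol barrier in electronic energy above the reactant at its lowest located minimum at ωB97M-V/def2-TZVP//B3LYP-D3(BJ)/def2-SVP in the gas phase.

Is there another place to start the count? Yes. Trace the path from the saddle point toward the reactant side and you arrive at a minimum, which is a starting point of its own. From this one, the same saddle point has a 24.0 kcal/mol barrier in electronic energy above the minimum at the reactant end of the path at ωB97M-V/def2-TZVP//B3LYP-D3(BJ)/def2-SVP in the gas phase.

Now keep the structures exactly as they are and change only the method for the energy. With the saddle point and the minima on both sides kept as optimised at B3LYP-D3(BJ)/def2-SVP, the barrier in electronic energy above the reactant at its lowest located minimum in the gas phase comes to 26.8 kcal/mol at B3LYP-D3(BJ)/def2-SVP, 25.5 kcal/mol at B3LYP-D3(BJ)/6-31G(d), 26.4 kcal/mol at PBE0-D3(BJ)/def2-SVP, 26.3 kcal/mol at PBE0-D3(BJ)/def2-TZVP and 27.0 kcal/mol at ωB97M-V/def2-TZVP.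

Next, take the changes one at a time, each against the level of the geometries. In electronic energy in the gas phase, the change from B3LYP-D3(BJ)/def2-SVP to B3LYP-D3(BJ)/6-31G(d)//B3LYP-D3(BJ)/def2-SVP lowers the barrier, counted from the reactant at its lowest located minimum, by 1.3 kcal/mol. Now turn to the second functional. In electronic energy in the gas phase, the change from B3LYP-D3(BJ)/def2-SVP to PBE0-D3(BJ)/def2-SVP//B3LYP-D3(BJ)/def2-SVP moves the barrier, counted from the reactant at its lowest located minimum, by 0.4 kcal/mol: the two values count as about the same. Finally, enlarge its basis set. In electronic energy in the gas phase, the change from B3LYP-D3(BJ)/def2-SVP to PBE0-D3(BJ)/def2-TZVP//B3LYP-D3(BJ)/def2-SVP moves the barrier, counted from the reactant at its lowest located minimum, by 0.5 kcal/mol: the two values count as about the same.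

And where does the step lead? The step has a reaction energy of -30.5 kcal/mol in electronic energy between the minima at the two ends of the path at ωB97M-V/def2-TZVP//B3LYP-D3(BJ)/def2-SVP in the gas phase. The path also shows a reaction energy of -22.9 kcal/mol in electronic energy between the minima at the two ends of the path at B3LYP-D3(BJ)/def2-SVP in the gas phase.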